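Bonds to track in `COc1cccc([C-:4]([CH:3]=[CH2:8])[N+:5](C)=[CH2:6])c1>>COc1cccc([C:4]2=[CH:3][CH2:8][CH2:6][N:5]2C)c1`: C6-C8 forms, and it is the one new bond in the drawing. Nothing is drawn as breaking. Three other bonds change order as drawn: C4-C3 rises to a double bond, N5-C6 drops to a single bond, and C3-C8 drops to a single bond.

As drawn, from left to right, this step is a 1,5-electrocyclisation of a C-vinyl azomethine ylide.

Now the reactant, atom by atom, so that I can redraw it cold. C4 carries the formal negative charge and has three neighbours: C3, N5 and a carbon of the aryl ring. That ring is a benzene ring with a methoxy group meta to the carbon attached to C4. C3 carries one hydrogen and is double-bonded to C8, the methylene end of the vinyl group. N5 carries the formal positive charge. It is bonded to C4 and to a methyl group, and it is double-bonded to C6, a second methylene end. Read along the chain, the atoms run C8, C3, C4, N5, C6, with a methylene carbon at each terminus.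

Next, the product. Joining C6 to C8 closes a ring of five atoms, which runs N5, C4, C3, C8, C6 and back to N5. The product has no formal charges, so the negative charge on C4 and the positive charge on N5 are both gone from the drawing. The ring's one double bond is C4-C3, and C4 sits between that bond and N5. C8 and C6 are now neighbouring ring carbons, each with its two hydrogens. C3 keeps its one hydrogen, so no hydrogen changes place anywhere in the step.

What the reacting atoms bear, as drawn: the aryl ring stays on C4 and the methyl group stays on N5, on both sides of the arrow. C3, C6 and C8 carry hydrogens and nothing else beyond their neighbours in the chain. The methoxy group sits out on the aryl ring, and none of its bonds appears among those that change.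

A bond's progress is the share made of its change in Wiberg bond order from end to end of the path; the energies, electronic, in the gas phase, at B3LYP-D3(BJ)/def2-SVP, count from the minimum at the reactant end of the path. The barrier comes to 8.0 kcal/mol, the reaction energy to -41.3 kcal/mol. The saddle point in numbers: C6-C8 2.46 Å (bond order 0.41). There the forming bond has come 30% of its way; in its class, 95 steps computed alike, the median is 31% and eight of ten lie between 30% and 33%: this step lies at the lower edge of that span, within a point of its end. Halved at the median of their reaction energies, -40.9 kcal/mol, these steps show a median of 31% at the saddle points of the more downhill half and of 32% in the other half: within a point of each other: in this class the two halves do not part; this step is of the more downhill half. Its class beside two others computed alike, in the order of their median reaction energies; each gives that median and the median of how far the bonds have come at the saddle points: this step's class, 95 steps: -40.9 kcal/mol, 31%; a 1,3-dipolar cycloaddition of a diazo compound to a thiocarbonyl group, 49 steps: -23.1 kcal/mol, 31%; a four-centre beta-elimination of a 2-substituted ethylsilane, 81 steps: -6.6 kcal/mol, 54%. On a next step of this step's class allow for 2 points to either side of the class's median: eight of ten or more of its steps lie within that.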